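Notes to self on a forecast for a cycloaddition, and how it compared with the calculation. The forecaster had only the drawn structures, the bonds that change, the level and the medium. It had no energy, no length and no bond order to lean on.

What the drawing gives: partner A is `C=C[C:5]#[N+:4][O-:6]`, which bears N4, C5 and O6, and partner B is `O=[N+]([O-])/[CH:7]=[CH:8]/C1CC1`, which bears C7 and C8. In the product `C=C[C:5]1=[N:4][O:6][C@H:8](C2CC2)[C@H:7]1[N+](=O)[O-]` the atoms C5, N4, O6, C8 and C7 sit in one ring. C5-C7 forms and O6-C8 forms, C5 keeps its vinyl group, C7 keeps the nitro group and C8 keeps the cyclopropyl ring. The whole thing with labels is `C=C[C:5]#[N+:4][O-:6].O=[N+]([O-])/[CH:7]=[CH:8]/C1CC1>>C=C[C:5]1=[N:4][O:6][C@H:8](C2CC2)[C@H:7]1[N+](=O)[O-]`.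

Now the reasoning toward the guesses. The forecaster reasoned that the two ends of the alkene differ electronically, and it reasoned that C7 next to the nitro group would cope best with negative charge building up. It mistakenly thought of C5 as the nucleophilic end of its molecule, softened slightly by the vinyl group, whereas in a nitrile oxide the nucleophilic end is the oxygen. The contact of C5 with C7 was therefore expected to be the tighter one at the saddle point, and the oxygen was expected to stand further from C8. The cyclopropyl group should, in the forecaster's view, not get in the way of the oxygen. For the barrier, the forecaster argued from the same mistaken premise that the nitro group would make the alkene react readily with the carbon end of the other molecule, so that the climb from the complex should be easy. For the position of the saddle point, the forecaster reasoned that trading pi bonds for two sigma bonds would release a lot of energy, and that this should push the saddle point toward the reactants.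

On to the optimised saddle point, where the reacting atoms form a ring of five atoms. For the carbon-carbon contact the geometry has C5-C7 measuring 2.19 Å at the transition state. The forecast of 2.18 Å for C5-C7 came out 0.01 Å too short, which counts as a hit. The carbon-oxygen contact comes next, with O6-C8 measuring 2.23 Å. On that distance, the forecast of 2.45 Å for O6-C8 came out 0.22 Å too long. For reference, the finished ring shows C5-C7 measuring 1.51 Å at the product end of the path and O6-C8 measuring 1.46 Å.

How far have the bonds come? A convention to note here: by bond order is meant the Wiberg bond order in the IAO basis, by charge the IAO charge, at B3LYP-D3(BJ)/def2-SVP. The analysis says that C5-C7 stands at 30% of its change in bond order at the transition state and that O6-C8 stands at 28% of its change in bond order. Also, on average the two forming bonds stand at 29% of their change in bond order. As for where the saddle point lies on the path, the blind forecast that the transition state would be early holds: the saddle point is early.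

Energies need their convention too: what follows is electronic energy at B3LYP-D3(BJ)/def2-TZVP on geometries from B3LYP-D3(BJ)/def2-SVP in the gas phase wherever nothing else is named, with each barrier counted from the complex of the two partners. I want the split into parts for later, which is counted from the separated molecules: the 20.2 kcal/mol of electronic energy to distort partner A, the 6.0 kcal/mol of electronic energy to distort partner B and the electronic interaction energy of -18.9 kcal/mol between them add up to the barrier of 7.3 kcal/mol in electronic energy above the separated molecules at B3LYP-D3(BJ)/def2-SVP in the gas phase. Between the two ends, the path has a reaction energy in electronic energy between the minima at the two ends of the path at B3LYP-D3(BJ)/def2-TZVP//B3LYP-D3(BJ)/def2-SVP in the gas phase that comes to -25.2 kcal/mol. Finally the climb itself, for which the calculation finds a barrier in electronic energy above the complex of the two partners at B3LYP-D3(BJ)/def2-TZVP//B3LYP-D3(BJ)/def2-SVP in the gas phase that comes to 18.6 kcal/mol. The blind forecast of 10.5 kcal/mol for the barrier in electronic energy above the complex of the two partners at B3LYP-D3(BJ)/def2-TZVP//B3LYP-D3(BJ)/def2-SVP in the gas phase came out 8.1 kcal/mol too low. For steps of this kind the more reliable ωB97M-V/def2-TZVP puts the reaction energy about 12 kcal/mol lower than B3LYP-D3(BJ)/def2-TZVP does, which would make it about -37 kcal/mol for this step. ωB97M-V/def2-TZVP also gives this step a barrier of 19.6 kcal/mol above the complex of the two partners, though it may overshoot there.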